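`CO[C:5]1=[N:8][C@H:6](C2OCCO2)[CH2:1]1>>CO[C:5](/[N:8]=[CH:6]/C1OCCO1)=[CH2:1]`

`CO[C:5]1=[N:8][C@H:6](c2ccc([N+](=O)[O-])cc2)[CH2:1]1>>CO[C:5](/[N:8]=[CH:6]/c1ccc([N+](=O)[O-])cc1)=[CH2:1]`

The pair shown is made of two reactions of a single class: each time, from left to right as drawn, a four-electron ring opening of a 1-azetine.

One group separates the two reactions: the substituent on C6 is a 1,3-dioxolan-2-yl ring in the 1,3-dioxolan-2-yl member and a 4-nitrophenyl ring in the 4-nitrophenyl member. The left-hand side of each reaction is a four-membered ring of C1, C5, N8 and C6, with a double bond between C5 and N8. In this ring, C1 is a methylene carbon, C5 carries a methoxy group, and C6 is a stereocentre carrying one hydrogen and the varied group. The right-hand side is an open chain running C1, C5, N8, C6, with the methylene end at C1 and the varied group at the other end. The change is the same in both members: C1-C6 breaks, C1-C5 rises to a double bond, N8-C6 rises to a double bond, and C5-N8 drops to a single bond. The varied group is bonded directly to C6 on both sides, an atom whose bonds change. On the left-hand side, C6 is a ring carbon bonded to N8 and C1; on the right-hand side, it is the chain-end carbon, double-bonded to N8. In the 1,3-dioxolan-2-yl member, the bond to C6 comes from the carbon between the two oxygen atoms of the five-membered ring. In the 4-nitrophenyl member, it comes from a carbon of the six-membered ring, and the nitro group stands further off, on the opposite ring carbon.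

Gas phase and electronic energy are common to the four reaction energies; at neither level is a structure relaxed again: reactants and products stand as optimised at B3LYP-D3(BJ)/def2-SVP; lower means further towards the negative; at 1.0 kcal/mol or less apart, two reaction energies are too close to call; right-hand side less left-hand side, taken between the reactant and the product, each at its lowest located minimum: that is either member's reaction energy.

The reaction energies at M06-2X/def2-TZVP are 7.0 kcal/mol (the 1,3-dioxolan-2-yl member) and -0.6 kcal/mol (the 4-nitrophenyl member); the two differ by 7.6 kcal/mol, with the 4-nitrophenyl member the lower.

At ωB97M-V/def2-TZVP the reaction energy of the 1,3-dioxolan-2-yl member is 9.1 kcal/mol and that of the 4-nitrophenyl member 2.2 kcal/mol: the 4-nitrophenyl member is lower in reaction energy by 6.9 kcal/mol.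

Run the 4-nitrophenyl member's reaction forwards and the 1,3-dioxolan-2-yl member's backwards, on paper: the energy of that exchange is the 4-nitrophenyl member's reaction energy less the 1,3-dioxolan-2-yl member's.

From M06-2X/def2-TZVP to ωB97M-V/def2-TZVP, +2.1 kcal/mol is the shift of the 1,3-dioxolan-2-yl member's reaction energy and +2.8 kcal/mol that of the 4-nitrophenyl member's; the difference between the two changes by 0.7 kcal/mol, from -7.6 kcal/mol to -6.9 kcal/mol.

Within the class (399 counted pairs from 336 reactions), the median shift of a reaction energy is 2.1 kcal/mol in size, the median change of a difference 0.2 kcal/mol; eight in ten differences change by 0.6 kcal/mol or less; ranking is possible at M06-2X/def2-TZVP for 296 pairs: at ωB97M-V/def2-TZVP the ranking comes out the same in 273, opposite in none, too close to call in 23; this pair was itself counted for the class.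

For a pair of the class that was not counted, take the difference at ωB97M-V/def2-TZVP to be its value at M06-2X/def2-TZVP: within 0.6 kcal/mol of that value eight times out of ten; the lower member stays the lower in 273 of 296 pairs that can be ranked; one reaction energy alone shifts by 2.1 kcal/mol in the median, at least double the 0.2 kcal/mol of a difference; what is measured is the change of level, not the error of either level.

Held against that rule, this pair's difference changes by 0.7 kcal/mol, outside the rule's 0.6 kcal/mol; the 4-nitrophenyl member stays the lower member, at M06-2X/def2-TZVP and at ωB97M-V/def2-TZVP.

How often such an estimate holds was counted on some computed cases of the class; for further cases it may hold less often.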